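`CC(C)/[CH:2]=[S+:4]/[O-:5].C[C:3](C)=[CH:1]CC#N`

The bonds at stake are C2-C1, O5-C3, C2-S4 and C1-C3, and the step as drawn is `CC(C)/[CH:2]=[S+:4]/[O-:5].C[C:3](C)=[CH:1]CC#N>>CC(C)[C@@H:2]1[S:4][O:5][C:3](C)(C)[C@H:1]1CC#N`. C2-C1 and O5-C3 form. C2-S4 and C1-C3 each drop to a single bond. As drawn, from left to right, this step is a 1,3-dipolar cycloaddition of a sulfine (a thiocarbonyl oxide) to an alkene. Reading the product from the drawing, C1, C2, S4, O5 and C3 end up in one ring of five atoms, with the cyanomethyl group on C1, the isopropyl group on C2 and two methyl groups on C3. The transition state in the calculation is the exo one.

A synthetic chemist wants one number from all this: how high is the barrier? Two further questions come with it. From which starting point is the climb counted? And how far does the figure move when the same structures are treated with another method, or placed in a solvent?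

Take the plain case of the two molecules still apart. The level is ωB97M-V/def2-TZVP//B3LYP-D3(BJ)/def2-SVP in the gas phase and the energies are given in electronic energy, unless something else is named; a barrier is counted from the separated molecules. The calculation gives a 16.5 kcal/mol barrier in electronic energy above the separated molecules at ωB97M-V/def2-TZVP//B3LYP-D3(BJ)/def2-SVP in the gas phase.

Now start the count from the two partners sitting next to each other. The same saddle point carries a 24.4 kcal/mol barrier in electronic energy above the complex of the two partners at ωB97M-V/def2-TZVP//B3LYP-D3(BJ)/def2-SVP in the gas phase.

The two zeros can also be compared at the level on which the geometries were optimised. Counted from the complex of the two partners the barrier in electronic energy at B3LYP-D3(BJ)/def2-SVP in the gas phase is 12.6 kcal/mol higher than counted from the separated molecules. One caution: in a basis of this size each partner borrows the other's basis functions once the two are close, which lowers the complex and the transition state by a few kcal/mol against the separated molecules (basis-set superposition).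

Next comes the method. The structures stay as they are, and only the energy is worked out anew. With the saddle point and the minima on both sides kept as optimised at B3LYP-D3(BJ)/def2-SVP, the barrier in electronic energy above the separated molecules in the gas phase comes to 5.8 kcal/mol at B3LYP-D3(BJ)/def2-SVP, 14.6 kcal/mol at B3LYP-D3(BJ)/def2-TZVP, 10.5 kcal/mol at M06-2X/6-311+G(d,p) and 16.5 kcal/mol at ωB97M-V/def2-TZVP. In electronic energy in the gas phase, the change from B3LYP-D3(BJ)/def2-SVP to B3LYP-D3(BJ)/def2-TZVP//B3LYP-D3(BJ)/def2-SVP raises the barrier, counted from the separated molecules, by 8.8 kcal/mol. Likewise, in electronic energy in the gas phase, the change from B3LYP-D3(BJ)/def2-SVP to M06-2X/6-311+G(d,p)//B3LYP-D3(BJ)/def2-SVP raises the barrier, counted from the separated molecules, by 4.8 kcal/mol.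

Last come the surroundings. Going from the gas phase to a conductor-like polarizable continuum model of acetonitrile at B3LYP-D3(BJ)/def2-SVP, in electronic energy, raises the barrier, counted from the separated molecules, by 1.8 kcal/mol. Alongside it, going from the gas phase to the SMD (solvation model based on density) continuum model of acetonitrile at B3LYP-D3(BJ)/def2-SVP, in electronic energy, raises the barrier, counted from the separated molecules, by 2.1 kcal/mol. For a second solvent, going from the gas phase to the SMD (solvation model based on density) continuum model of toluene at B3LYP-D3(BJ)/def2-SVP, in electronic energy, raises the barrier, counted from the separated molecules, by 2.3 kcal/mol.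

Where does the climb lead? The step ends at the ring `CC(C)[C@@H]1SOC(C)(C)[C@H]1CC#N`. The step has a -29.1 kcal/mol reaction energy in electronic energy between the minima at the two ends of the path at ωB97M-V/def2-TZVP//B3LYP-D3(BJ)/def2-SVP in the gas phase. The same step shows a -32.3 kcal/mol reaction energy in electronic energy between the minima at the two ends of the path at B3LYP-D3(BJ)/def2-SVP in the gas phase.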